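On seeing `N/[C:4](O)=[C:6](\N)C[C:9](=O)[OH:8]` set beside `N[C:4](O)([OH:8])[C:6]1(N)C[C:9]1=O`, the forecaster thought of two events joined on a single path. The drawn structures say what must happen. C9-C6 forms and closes a ring of three carbons that keeps the carbonyl group of the old acid. C9-O8 breaks, and the hydroxyl group that leaves is taken up where C4-O8 forms. C4 then carries an amino group and two hydroxyl groups. The four reacting atoms C4, C6, C9 and O8 make a ring of four at the transition state.

The forecaster pictured O8 as a bridge between the carbon it leaves and the carbon it joins. The forecaster reasoned that a carbonyl carbon inside a three-membered ring should be costly. It reasoned that the conjugation of the amino and hydroxyl groups with the double bond would be given up. The forecaster judged that moving a hydroxyl group through a four-membered arrangement would force poor overlap at O8. In the forecaster's view the amino groups would help C6 to attack and would steady positive character on C4 as O8 arrives, but it thought that this help could not remove the main costs. A very large barrier was therefore expected.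

On the look of the saddle point, the forecaster argued that an energetically costly ring closure should give a transition state like the product. It expected O8 to be well detached from C9 and fairly close to C4. The forecaster guessed that O8 would sit roughly midway between the two carbons.

Now to what the calculation finds, geometry to begin with. The saddle point shows 1.58 Å for C9-C6 and 1.93 Å for C4-O8 and 1.75 Å for C9-O8 at the transition state. For reference, the acid group starts with a C9-O8 distance of 1.34 Å at the reactant end of the path, and the finished product has a C4-O8 distance of 1.40 Å at the product end of the path. Between the two bonds to oxygen, C4-O8 at the transition state, 1.93 Å, is longer than C9-O8, 1.75 Å.

How far has each bond come? A word on terms: by bond order is meant the Wiberg bond order in the IAO basis, by charge the IAO charge, at B3LYP-D3(BJ)/def2-SVP. The calculation gives C9-C6 with a bond order of 0.73 at the transition state, and C9-C6 has covered 80% of the way to its product bond order. For the arriving oxygen, C4-O8 has covered 37% of the way to its product bond order, while for the departing one C9-O8 has covered 57% of the way to its product bond order. As for the ring closure against the oxygen transfer, along the path C4-O8 lags behind C9-C6. The old double bond appears as C4-C6 with a bond order of 1.01 at the transition state. Overall, on average the three forming and breaking bonds stand at 58% of their change in bond order, and the path has a single stage.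

The charges tell where the electrons sit as O8 crosses. The calculation puts 0.19 e on C4 at the reactant end of the path and -0.47 e on O8. At the saddle point it gives 0.46 e on C4 at the transition state and -0.61 e on O8.

That leaves the price. On conventions: unless something else is named, an energy here is an electronic energy at ωB97M-V/def2-TZVP on geometries from B3LYP-D3(BJ)/def2-SVP in the gas phase, and a barrier is counted from the minimum at the reactant end of the path. The calculation gives a barrier of 74.0 kcal/mol in electronic energy above the minimum at the reactant end of the path at ωB97M-V/def2-TZVP//B3LYP-D3(BJ)/def2-SVP in the gas phase. The other functionals were tried on the same geometry: the same saddle point gives a barrier in electronic energy above the minimum at the reactant end of the path in the gas phase of 74.8 kcal/mol at B3LYP-D3(BJ)/def2-SVP, 76.7 kcal/mol at M06-2X/def2-TZVP and 74.0 kcal/mol at ωB97M-V/def2-TZVP. The product end comes with a reaction energy of 35.1 kcal/mol in electronic energy between the minima at the two ends of the path at ωB97M-V/def2-TZVP//B3LYP-D3(BJ)/def2-SVP in the gas phase.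

Now the guesses, one at a time. On the forming bond to oxygen: the blind forecast of 1.92 Å for C4-O8 at the transition state came out 0.01 Å too short, which counts as a hit. On the breaking bond to oxygen: the forecast of 1.85 Å for C9-O8 came out 0.10 Å too long, which counts as a hit. On the character of the saddle point: the blind forecast that the transition state would be late does not hold: this is a central transition state. On the energy: the blind forecast of 58.0 kcal/mol for the barrier in electronic energy above the minimum at the reactant end of the path at ωB97M-V/def2-TZVP//B3LYP-D3(BJ)/def2-SVP in the gas phase came out 16.0 kcal/mol too low.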